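How high is the barrier in this step, and what does the transition state look like?

Let us start with what the forecaster could see and what it could not. It could see the two structures, the bonds that change, the level and the medium, but it could see no number from the calculation. Here is the drawing it worked from: `C1CC1[N+:3](=[CH2:5])[O-:4].Fc1ccc([C:7]#[CH:2])cc1>>Fc1ccc([C:7]2=[CH:2][O:4][N:3](C3CC3)[CH2:5]2)cc1`. The step drawn here, read from left to right, is a 1,3-dipolar cycloaddition of a nitrone to an alkyne. Partner A is `[CH2:5]=[N+:3]([O-:4])C1CC1`, which bears N3, O4 and C5, and partner B is `[CH:2]#[C:7]c1ccc(F)cc1`, which bears C2 and C7.

Read the drawing slowly. In partner A, N3 carries a cyclopropyl group and a formal positive charge, O4 carries a formal negative charge, and C5 is a methylene end joined to N3 by a double bond. In partner B, C7 bears the para-fluorophenyl ring and C2 is the terminal carbon with its hydrogen, and the two are joined by a triple bond. The labels say which atoms meet: C5 goes to C7 and O4 goes to C2. Two bonds form, C5-C7 and O4-C2, and a ring of five atoms closes: N3, O4, C2, C7 and C5. In the product, C5-N3 is drawn as a single bond and C7-C2 as a double bond, and the formal charges on N3 and O4 are gone. The cyclopropyl group stays on N3 and the aryl ring stays on C7.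

From that drawing the forecaster reasoned that the alkyne would have to bend on the way to the transition state. It thought the orbitals of the alkyne would be low-lying and poorly matched. The forecaster assumed that the cyclopropyl group would be small and only mildly donating. It judged that the para-fluorine would be a weak perturbation of the alkyne. The forecaster concluded that neither substituent would move the barrier much and then guessed a figure for it.

On the geometry the forecaster reasoned that C5 and C7 would be the atoms with the largest orbital coefficients, but it was probably mistaken about C7, since in an arylacetylene the terminal carbon, here C2, normally has the larger coefficient in both frontier orbitals. It expected C5-C7 to run ahead of O4-C2 and guessed a distance for each, with the oxygen-carbon distance the longer of the two. The forecaster argued that two new sigma bonds should make the reaction strongly exothermic. It concluded that the transition state would sit early on the path with the reactants still largely intact.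

Now to the calculation and its energies: unless something else is named, an energy here is an electronic energy at PBE0-D3(BJ)/def2-TZVP on geometries from B3LYP-D3(BJ)/def2-SVP in the gas phase and a barrier is counted from the separated molecules. How high is the climb? Level after level on the same structures (the saddle point and the minima on both sides, from B3LYP-D3(BJ)/def2-SVP), the barrier in electronic energy above the separated molecules in the gas phase reads 10.6 kcal/mol at B3LYP-D3(BJ)/def2-SVP, 16.4 kcal/mol at M06-2X/def2-TZVP, 15.1 kcal/mol at ωB97M-V/def2-TZVP, 15.6 kcal/mol at ωB97X-D/6-311+G(d,p) and 12.6 kcal/mol at PBE0-D3(BJ)/def2-TZVP. The blind forecast of 14.0 kcal/mol for the barrier in electronic energy above the separated molecules at PBE0-D3(BJ)/def2-TZVP//B3LYP-D3(BJ)/def2-SVP in the gas phase turned out 1.4 kcal/mol too high, which counts as a hit.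

What goes into the climb? Each partner has to change shape to reach the transition state: the electronic distortion energy of partner A at B3LYP-D3(BJ)/def2-SVP in the gas phase, 12.3 kcal/mol, and that of partner B, 12.1 kcal/mol, are about the same. Against that cost stands an electronic interaction energy of -13.8 kcal/mol between the two distorted partners at the transition state at B3LYP-D3(BJ)/def2-SVP in the gas phase. Next, the frontier orbitals. The calculation places the HOMO of partner A at -6.1 eV at B3LYP-D3(BJ)/def2-SVP and the LUMO of partner A at -0.7 eV at B3LYP-D3(BJ)/def2-SVP. Partner B has the HOMO of partner B at -6.5 eV at B3LYP-D3(BJ)/def2-SVP and the LUMO of partner B at -1.1 eV at B3LYP-D3(BJ)/def2-SVP. Of the two possible pairings, the gap from the HOMO of partner A to the LUMO of partner B at B3LYP-D3(BJ)/def2-SVP, 5.0 eV, is smaller than the gap from the HOMO of partner B to the LUMO of partner A at B3LYP-D3(BJ)/def2-SVP, 5.8 eV. The whole step, from one side of the drawing to the other, comes with a reaction energy that comes to -52.5 kcal/mol in electronic energy between the separate, relaxed molecules of the two sides at PBE0-D3(BJ)/def2-TZVP//B3LYP-D3(BJ)/def2-SVP in the gas phase.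

Now the transition state itself, where the five reacting atoms form a ring. The optimised structure has C5-C7 measuring 2.21 Å at the transition state. The forecast of 2.20 Å for C5-C7 turned out 0.01 Å too short, which counts as a hit. The other new bond, between oxygen and the terminal carbon, comes in with O4-C2 measuring 2.04 Å. The forecast of 2.40 Å for O4-C2 turned out 0.36 Å too long. For comparison, the finished ring has C5-C7 measuring 1.51 Å at the product end of the path and O4-C2 measuring 1.35 Å.

Lengths are one measure and bond orders are another: the bond orders are of Wiberg's kind, in the IAO basis and the charges are IAO charges, at B3LYP-D3(BJ)/def2-SVP. The forming bonds show a C5-C7 bond order of 0.33 at the transition state and an O4-C2 bond order of 0.36. The bonds that the partners bring along show a C5-N3 bond order of 1.40, a C7-C2 bond order of 2.42 and an N3-O4 bond order of 1.22. As for charge, partner A has given up 0.06 e of charge at the transition state, and partner B has taken up 0.06 e of charge at the transition state. Counted as progress, C5-C7 has made 34% of its change in bond order at the transition state, and O4-C2 has made 31% of its change in bond order. C5-C7 and O4-C2 are about equally far along at the transition state. Along the path the bonds change in one stage. The two forming bonds have made 32% of their change in bond order on average at the transition state. The blind forecast that the transition state would be early holds: the transition state is early.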